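Starting from `CC(=O)/[CH:1]=[N+:5](\C)[CH2-:9].CC(=O)[C:4](C)=[CH2:7]>>CC(=O)[C@H:1]1[N:5](C)[CH2:9][CH2:7][C@:4]1(C)C(C)=O`, which bonds change, in what order, and where on the path does the transition state lie? C1 carries an acetyl group and one hydrogen and is doubly bonded to N5, which bears the positive charge and a methyl group. C9 is a methylene end on N5 and bears the negative charge. In the alkene, C4 carries a methyl group and an acetyl group, and C7 is a methylene end. The three atoms C1, N5 and C9 form the dipole, with C1 and C9 as its ends.

The step drawn here, read from left to right, is a 1,3-dipolar cycloaddition of an azomethine ylide to an alkene.

Two bonds form, C1-C4 and C9-C7, and C4-C7 and C1-N5 each drop to a single bond. The new bond C9-C7 joins two methylene ends, and the new bond C1-C4 joins the two carbons that carry acetyl groups. The product has a five-membered ring containing one nitrogen atom. In it C4 is bonded to four carbons. The transition state of this path has the exo shape, with acetyl as the reference group on the alkene.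

For what comes next, energies are given in electronic energy at B3LYP-D3(BJ)/def2-SVP in the gas phase and a barrier is counted from the complex of the two partners, unless something else is named. Likewise, by bond order is meant the Wiberg bond order in the IAO basis.

Where does the transition state lie along the stretch? The transition state comes at 27% of the stretch of the path in which the bonds change. The climb to it comes out as a 3.3 kcal/mol barrier at B3LYP-D3(BJ)/def2-SVP in the gas phase, in electronic energy, above the complex of the two partners. Beside it stands a 6.6 kcal/mol barrier at ωB97M-V/def2-TZVP//B3LYP-D3(BJ)/def2-SVP in the gas phase, in electronic energy, above the complex of the two partners.

How far has the change in the forming bonds come there? The two forming bonds have made 23% of their change in bond order at the transition state, on average: by that measure (under 40% early, over 60% late) it is early; where it lies on the way, in per cent of the stretch, is another measure. Which of the two new bonds has come further at that point? C9-C7 is further along than C1-C4 at the transition state.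

Do C9-C7 and C1-C4 change together or one after the other? Along the path C9-C7 changes before C1-C4. Along the path the bonds change in one stage. At what point on the stretch does each bond reach the midpoint of its change? C9-C7 has made half of its change by 35% of the stretch of the path in which the bonds change, and C1-C4 has made half of its change by 73% of that stretch.

Now look at the atom pairs C9, C7 and C1, C4: once 49% of the stretch of the path in which the bonds change lies behind, the electronic energy at B3LYP-D3(BJ)/def2-SVP in the gas phase has come to 5.3 kcal/mol below the complex of the two partners; C1-C4 measures 2.63 Å (bond order 0.26), C9-C7 measures 1.74 Å (0.81). The pair to watch next is C1 and C4: once 97% of that stretch lies behind, the energy has come to -25.0 kcal/mol; C1-C4 measures 1.74 Å (bond order 0.80), C9-C7 measures 1.55 Å (0.98).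

At 97% of that stretch the path is not yet at its end: the energy there lies 7.3 kcal/mol above the minimum at the product end of the path. For the whole step, the calculation finds a reaction energy of -32.3 kcal/mol at B3LYP-D3(BJ)/def2-SVP in the gas phase, in electronic energy, between the minima at the two ends of the path. For steps of this kind the more reliable ωB97M-V/def2-TZVP puts the reaction energy about 9 kcal/mol lower than B3LYP-D3(BJ)/def2-SVP does, which would make it about -41 kcal/mol for this step.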